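`CC[CH:1]=[N+:6]=[N-:8].c1coc(C[C:4]#[CH:7])n1>>CC[C@@H:1]1[N:6]=[N:8][CH:7]=[C:4]1Cc1ncco1`

`CC(=O)[CH:1]=[N+:6]=[N-:8].c1coc(C[C:4]#[CH:7])n1>>CC(=O)[C@H:1]1[N:6]=[N:8][CH:7]=[C:4]1Cc1ncco1`

Each of the two reactions drawn here, read from left to right, is a 1,3-dipolar cycloaddition of a diazo compound to an alkyne.

The ethyl member and the acetyl member share one alkyne: an oxazole ring that carries, at the carbon between its nitrogen and its oxygen, a methylene group joined to C4 of the terminal triple bond C4-C7, with a hydrogen on C7. They also share the reacting part of the other molecule, a diazo unit of C1, N6 and N8, in which C1 holds one hydrogen, N6 is drawn with a positive formal charge and N8 with a negative one. In each reaction as drawn, two bonds form, C1-C4 and N8-C7, and none breaks. C1-N6 drops to a single bond, and the triple bond C4-C7 becomes a double bond. The one change lies on C1, an atom that gains a bond: the ethyl member carries an ethyl group there, and the acetyl member an acetyl group, attached through its carbonyl carbon. Each product is a five-membered ring of C1, N6, N8, C7 and C4, with a double bond between N6 and N8 and no formal charges. In that ring, C1 is a saturated carbon bearing a hydrogen and the member's group, and C4 keeps the methylene link to the oxazole ring.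

A barrier means, for both members, the height above the separated molecules; both media use one set of geometries, optimised in the gas phase; all barriers here are electronic energies from one level, B3LYP-D3(BJ)/def2-SVP; at 1.0 kcal/mol or less a gap counts as too close to call.

In the gas phase one finds a barrier of 8.3 kcal/mol for the ethyl member and of 11.3 kcal/mol for the acetyl member; between the two lies a gap of 3.0 kcal/mol, the ethyl member being the lower.

For the ethyl member the barrier in a conductor-like polarizable continuum model of acetonitrile is 10.6 kcal/mol, for the acetyl member it is 16.0 kcal/mol, a gap of 5.4 kcal/mol with the ethyl member as the lower.

The change from the gas phase to the conductor-like model of acetonitrile moves the ethyl member's barrier by +2.3 kcal/mol and the acetyl member's by +4.7 kcal/mol; with its sign, as the acetyl member's barrier less the ethyl member's, the gap reads +3.0 kcal/mol and then +5.4 kcal/mol: a move of 2.4 kcal/mol.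

With 326 pairs of 312 reactions of this class counted, 1.5 kcal/mol is the median size of a barrier's move and 0.6 kcal/mol that of a gap's; eight of ten gaps move by 1.4 kcal/mol or less; where the gap is called in the gas phase, in 225 pairs, the order holds in the conductor-like model of acetonitrile in 203, turns in 1 and is too close to call in 21; the count takes in this pair too.

For a further pair of this class, the estimate of the gap in the conductor-like model of acetonitrile is the gap in the gas phase, to within 1.4 kcal/mol in eight cases of ten; a barrier by itself moves by 1.5 kcal/mol in the median, at least twice as far as a gap (0.6 kcal/mol); these numbers are on the change of medium alone, not on how true the continuum model is.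

This pair's own move of the gap, 2.4 kcal/mol, lies beyond the 1.4 kcal/mol that covers eight cases of ten; and the order stands: the lower barrier is the ethyl member's in the gas phase and in the conductor-like model of acetonitrile.

How often such an estimate holds was counted on some computed cases of the class; for further cases it may hold less often.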